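`Cl/[CH:5]=[CH:6]/[CH:3]=[CH2:8].Fc1cc(F)cc(C[CH:7]=[O:2])c1`

The carbonyl carbon C7 of the aldehyde `O=CCc1cc(F)cc(F)c1` carries one hydrogen and a methylene link to an aryl ring with two fluorine atoms. This aldehyde is common to all four members of the series. Its partner is a butadiene in which one terminus, C8, is an unsubstituted methylene end in every case, whereas the other terminus, C5, carries the one group that varies. Written with labels, the chloro member is `Cl/[CH:5]=[CH:6]/[CH:3]=[CH2:8].Fc1cc(F)cc(C[CH:7]=[O:2])c1>>Fc1cc(F)cc(C[C@H:7]2[CH2:8][CH:3]=[CH:6][C@H:5](Cl)[O:2]2)c1`.

Two bonds form in each member, C8-C7 and C5-O2, and they close a six-membered ring that holds O2, C5, C6, C3, C8 and C7. In the drawn product C7-O2 drops to a single bond, C8-C3 and C6-C5 drop to single bonds, and C3-C6 rises to a double bond. Both C5 and C7 end up bonded to the ring oxygen O2, one on each side of it.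

What differs sits directly on C5, which is itself a reacting atom, while C8 lies three bonds along the chain from it. The chloro member has a chlorine atom there in the diene `C=C/C=C/Cl`, the nitro member a nitro group in the diene `C=C/C=C/[N+](=O)[O-]`, and the trifluoromethyl member a trifluoromethyl group in the diene `C=C/C=C/C(F)(F)F`. The hydrogen member starts from plain butadiene, `C=CC=C`.

As drawn, the members fall into two groups. In the hydrogen member C5 is a methylene end, and it stays a ring methylene in the product `Fc1cc(F)cc(C[C@@H:7]2[CH2:8][CH:3]=[CH:6][CH2:5][O:2]2)c1`. In the other three C5 bears one hydrogen and one group, and it becomes a stereocentre beside O2, as in the product `Fc1cc(F)cc(C[C@H:7]2[CH2:8][CH:3]=[CH:6][C@H:5](Cl)[O:2]2)c1`. Among these three the atom bound to C5 differs: chlorine, the nitrogen of the nitro group, or the carbon of the trifluoromethyl group. The nitro group also carries formal charges, positive on nitrogen and negative on one oxygen.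

From the structures, a forecaster built an expectation for the four barriers. The forecaster reasoned that the unactivated aldehyde would be the electrophilic partner and that the diene would have to supply the electrons. The forecaster thought that the carbon-carbon bond would form ahead of the carbon-oxygen bond. It reasoned that the diene would then carry a partial positive charge, especially at C5. The forecaster concluded that whatever stood on C5 would matter directly. The forecaster judged that a chlorine atom would withdraw inductively but would stabilise that charge through its lone pairs. It expected that chlorine would bring the barrier slightly below that of the parent diene. The forecaster expected that the trifluoromethyl group would destabilise the charge on C5 and raise the barrier clearly. The forecaster reasoned that the nitro group would be the strongest acceptor of all and would give the highest barrier by a good margin. The parent diene would then fall between the chloro and trifluoromethyl members.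

What follows is electronic energy at ωB97M-V/def2-TZVP on geometries from B3LYP-D3(BJ)/def2-SVP in the gas phase, with each barrier counted from the separated molecules, wherever nothing else is named. Each member's transition state is the exo one; the endo paths are not compared here. The four barriers come next. The blind forecast that the barriers would rise in the order the chloro member, the hydrogen member, the trifluoromethyl member and the nitro member holds as far as the calculation tells them apart: in rising order of the barrier in electronic energy above the separated molecules at ωB97M-V/def2-TZVP//B3LYP-D3(BJ)/def2-SVP in the gas phase: the chloro member, 22.7 kcal/mol; the hydrogen member, 24.3 kcal/mol; the trifluoromethyl member, 25.4 kcal/mol, and the nitro member, 26.2 kcal/mol, about the same. In the calculation, the series covers a range of 3.5 kcal/mol between the lowest and the highest value of the barrier in electronic energy above the separated molecules at ωB97M-V/def2-TZVP//B3LYP-D3(BJ)/def2-SVP in the gas phase in the series. Beside it stands a range of 3.5 kcal/mol between the lowest and the highest value of the barrier in electronic energy above the separated molecules at B3LYP-D3(BJ)/def2-SVP in the gas phase in the series.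

What else changes from member to member? The first candidate is the reaction energy. Across the four members, in rising order of the reaction energy in electronic energy between the separate, relaxed molecules of the two sides at ωB97M-V/def2-TZVP//B3LYP-D3(BJ)/def2-SVP in the gas phase: the chloro member, -34.2 kcal/mol, and the nitro member, -33.3 kcal/mol, about the same; the trifluoromethyl member, -29.8 kcal/mol, and the hydrogen member, -29.2 kcal/mol, about the same. Does the reaction energy go along with the barrier here? Among the four members, in two of the three pairs that differ in both, the lower barrier in electronic energy above the separated molecules at ωB97M-V/def2-TZVP//B3LYP-D3(BJ)/def2-SVP in the gas phase goes with the lower reaction energy between the separate, relaxed molecules of the two sides, in the other one with the higher: the two do not go one way together; in two further pairs the barrier differs though the reaction energy does not.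

A charge comes next, on the atom that bears the varying group. By bond order is meant the Wiberg bond order in the IAO basis, by charge the IAO charge, at B3LYP-D3(BJ)/def2-SVP. In rising order of the charge on C5 at the transition state: the hydrogen member, -0.12 e; the trifluoromethyl member, -0.04 e; the chloro member, -0.01 e; the nitro member, 0.05 e. Does the charge on C5 go along with the barrier? Among the four members, in three of the five pairs that differ in both, the lower barrier in electronic energy above the separated molecules at ωB97M-V/def2-TZVP//B3LYP-D3(BJ)/def2-SVP in the gas phase goes with the more negative charge on C5 at the transition state, in the other two with the more positive: the two do not go one way together.

The two bonds that form are the next thing to look at. How far has each one come at the transition state? For the carbon-oxygen bond, in rising order of the share of its change in bond order that C5-O2 has made at the transition state: the chloro member, 30%; the hydrogen member, 36%, and the nitro member, 36%, and the trifluoromethyl member, 36%, about the same. On the carbon-carbon side, C8-C7 stands at 50% of its change in bond order at the transition state of the chloro member, and C8-C7 stands at 49% of its change in bond order at the transition state of the nitro member. In the two remaining members, C8-C7 stands at 47% of its change in bond order at the transition state of the hydrogen member, and C8-C7 stands at 47% of its change in bond order at the transition state of the trifluoromethyl member. One member has a statement of its own: at the transition state of the chloro member, C5-O2 is less advanced than C8-C7, and the transition state of the chloro member is early. Of the three other members, the transition state of the hydrogen member is central, the transition state of the nitro member is central, and the transition state of the trifluoromethyl member is central.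

The final quantity is the length of the forming carbon-oxygen bond in the optimised saddle-point structures. These structures have C5-O2 at 2.08 Å at the transition state of the chloro member and C5-O2 at 2.05 Å at the transition state of the hydrogen member. Beside these stand C5-O2 at 2.02 Å at the transition state of the trifluoromethyl member and C5-O2 at 1.99 Å at the transition state of the nitro member. Does the C5-O2 distance at the transition state go along with the barrier?

Among the four members, in every pair that differs in both, the lower barrier in electronic energy above the separated molecules at ωB97M-V/def2-TZVP//B3LYP-D3(BJ)/def2-SVP in the gas phase goes with the longer C5-O2 distance at the transition state; in two further pairs the barrier differs though that distance does not.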